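`[H]/N=[C:8](/C)[C:2](C)(C)[N:7]=[C:5]=O`

Methyl groups sit on two of the reacting carbons of this one-molecule rearrangement, two on C2 and one on C8: `[H]/N=[C:8](/C)[C:2](C)(C)[N:7]=[C:5]=O>>[H]/N=[C:8](/C)[N:7]1[C:5](=O)[C:2]1(C)C`. In this step a carbon-carbon bond forms, a carbon-nitrogen bond forms, a carbon-carbon bond breaks and a carbon-nitrogen double bond becomes a single bond; the steps of its class, steps that start from one molecule, taken from a public data set and computed anew, all share this pattern of bonds between the same elements. Membership goes by the changing bonds and by which of them share an atom, not by what else the molecule bears; the largest member has 10 non-hydrogen atoms. The reactant is an open chain with C2 at its centre, a carbon bonded to its two methyl groups, to C8 and to N7. C8 is an imine carbon: besides its methyl group it has a double bond to a nitrogen that bears one hydrogen. N7 belongs to an isocyanate group, with a double bond to C5, and C5 has a double bond to oxygen. The C2-C8 bond breaks, and C8 goes over to nitrogen as the C8-N7 bond forms. The C2-C5 bond forms in the same step, and N7-C5 drops to a single bond. At the saddle point the reacting atoms C2, C8, N7 and C5 form a ring of four atoms. New in the product is a three-membered ring of N7, C5 and C2. C5 is now a ring carbonyl carbon, C2 carries two ring bonds beside its methyl groups, and N7 carries the imine carbon C8 as its third substituent. Both barriers are electronic energies in the gas phase, counted from the minimum at the reactant end of the path, on geometries from B3LYP-D3(BJ)/def2-SVP. This step's barrier reads 88.8 kcal/mol at M06-2X/def2-TZVP and 89.0 kcal/mol at ωB97M-V/def2-TZVP, a move by +0.2 kcal/mol. Its class, 101 steps computed alike, has a median of +0.7 kcal/mol for that change, with eight of ten from -1.2 kcal/mol to +2.2 kcal/mol: this step lies inside that span. A median move of +0.7 kcal/mol is less than the scatter around it: the allowance counts for more than the median; take the barrier at M06-2X/def2-TZVP of a next step computed alike and add the median of its class; the barrier at ωB97M-V/def2-TZVP should lie within 1.9 kcal/mol of that: of the steps counted, eight of ten or more bear that out. Left as it stands, this step's 88.8 kcal/mol at M06-2X/def2-TZVP lies 0.2 kcal/mol from its barrier at ωB97M-V/def2-TZVP; with the median added the sum reads 89.5 kcal/mol and misses by 0.5 kcal/mol: within the allowance; for this one step adding the median widens the miss. The 101 steps counted include this step.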